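Picture yourself in the forecaster's seat. What could it see? The drawn reactant `C[CH:8]([CH:1]=O)[CH2:6][CH2:3]N`, the two drawn products `C[CH:8]=[CH2:6]` and `N[CH2:3][CH:1]=O`, and the bonds that change. What could it not see? Any length, any bond order, any energy of the calculation.

Read the structures with me. In the reactant C8 carries a methyl group, the formyl carbon C1 and the methylene carbon C6. C6 is bonded to C3, and C3 carries the amino group. On the product side C1 is bonded to C3, and C8 and C6 share the double bond of the alkene. So C8-C1 breaks, C6-C3 breaks and C3-C1 forms, while C8-C6 rises to a double bond. The four reacting atoms make up a ring of four at the saddle point.

How did the forecaster reason from there? It reasoned that a ring of four atoms gives poor orbital overlap and should carry a high intrinsic barrier. The forecaster argued that the amino group could push its lone pair toward C3, and it thought that the formyl group could take up negative charge at C1. The forecaster concluded that this push and pull should bring the barrier down against a purely homolytic shift. It reasoned further that two carbon-carbon bonds would be given up for one gained, so the barrier was expected to stay high all the same. On the geometry, the forecaster assumed that breaking and forming are coupled within the one ring, so the two breaking bonds should be stretched to roughly the same extent. The forecaster judged that nothing would tip the geometry toward either side, so the transition state should be central.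

Now the calculation, geometry before energy. At the saddle point it gives C3-C1 at 2.04 Å and C8-C1 at 1.75 Å and C6-C3 at 2.42 Å at the transition state. How do the two breaking bonds compare? Here C6-C3 at the transition state, 2.42 Å, is longer than C8-C1, 1.75 Å.

Lengths are one measure, and bond orders are another. A word on terms: by bond order is meant the Wiberg bond order in the IAO basis, by charge the IAO charge, at B3LYP-D3(BJ)/def2-SVP on the data set's geometries. For the breaking pair, the bond order of C6-C3 at the transition state, 0.20, is smaller than that of C8-C1, 0.58. For the new bond the calculation gives a bond order of 0.42 for C3-C1 at the transition state, and for the alkene bond a bond order of 1.21 for C8-C6. How far has each bond changed? On the two breaking bonds: C6-C3 has made 80% of its change in bond order, and C8-C1 has made 41% of its change in bond order. On the forming bond: C3-C1 has made 43% of its change in bond order. Across the set, on average the three forming and breaking bonds stand at 55% of their change in bond order, and the calculation gives a synchronicity of 0.77 at the transition state.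

And the charges on the ring atoms that the push and pull was about? The calculation finds C3 with a charge of -0.18 e at the transition state and C1 with a charge of 0.19 e.

You now want the heights. The convention comes before them: barriers are counted from the reactant as the data set optimised it on its own; unless something else is named they are given in electronic energy, in the gas phase, at B3LYP-D3/TZVP. The RGD1 data set reports no path followed from this saddle point at a DFT level; it assigned the saddle point to this reaction with a trained classifier; the energies, at B3LYP-D3/TZVP, are the set's own, and the bond orders and charges are ours, at B3LYP-D3(BJ)/def2-SVP on the set's geometries. For the forward direction the calculation gives an 87.7 kcal/mol barrier in electronic energy at B3LYP-D3/TZVP in the gas phase (above the reactant as the data set optimised it on its own). For the two sides it gives a reaction energy in electronic energy at B3LYP-D3/TZVP in the gas phase (between the molecules of the two sides, each as the data set optimised it on its own) that comes to 21.8 kcal/mol. For the way back it gives a 66.0 kcal/mol reverse barrier in electronic energy at B3LYP-D3/TZVP in the gas phase (above the separate products, each as the data set optimised it on its own).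

That leaves the verdicts, item by item. On the bond from the formyl carbon: the blind forecast of 2.15 Å for C8-C1 at the transition state came out 0.40 Å too long. On the bond in the chain: the forecast of 2.10 Å for C6-C3 came out 0.32 Å too short. On the place of the saddle point between the two sides: the blind forecast that the transition state would be central holds: this is a central transition state. On the height: the blind forecast of 62.0 kcal/mol for the barrier in electronic energy at B3LYP-D3/TZVP in the gas phase (above the reactant as the data set optimised it on its own) came out 25.7 kcal/mol too low.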